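At the reactant end of the path, before any bond has started to change, the molecule is `Clc1ccccc1[C@H:6]1[CH:7]=[CH:9][CH2:1]1`, and the whole step as drawn is `Clc1ccccc1[C@H:6]1[CH:7]=[CH:9][CH2:1]1>>Clc1ccccc1/[CH:6]=[CH:7]\[CH:9]=[CH2:1]`. As drawn, from left to right, this step is an electrocyclic ring opening of a cyclobutene.

The four-membered ring of the reactant consists of C6, C7, C9 and C1, and it holds one double bond, between C7 and C9. C6 has four neighbours: C7, C1, a hydrogen and a carbon of the benzene ring of a chlorophenyl group. The chlorine of that group stands ortho: it sits on the benzene carbon next to the one bonded to C6. C6 is drawn as a stereocentre with a defined configuration. C1 is a methylene carbon, bonded to C6 and to C9, and it bears its two hydrogens and no other group. C7 and C9 each carry one hydrogen. The chlorophenyl group is therefore the one substituent on the four ring carbons, and it stands on one end of the bond that breaks, while the methylene carbon C1 forms the other end.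

Now the changes, read across the arrow. C6-C1 breaks. C6-C7 rises to a double bond. C9-C1 rises to a double bond. C7-C9 drops to a single bond. No bond forms between atoms that are unbonded in the reactant, and no hydrogen moves from one carbon to another, so reactant and product are isomers.

The four carbons now make an open chain in the order C6, C7, C9, C1, and the product is the conjugated diene `[CH2:1]=[CH:9]/[CH:7]=[CH:6]\c1ccccc1Cl`. C6 has three neighbours in this structure, and the stereocentre of the reactant is gone. C1 has three neighbours too and is a methylene end. The C6-C7 double bond is drawn cis, with the chlorophenyl group on C6 and the carbon C9 on C7 standing on the same side. The chlorophenyl group stays on C6 throughout, with its chlorine in the ortho position.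

Counted from the minimum at the reactant end of the path, the energies are electronic, at B3LYP-D3(BJ)/def2-SVP in the gas phase; how far a bond has come is measured by the share made of its change in Wiberg bond order from end to end of the path. The barrier comes to 35.3 kcal/mol, the reaction energy to -9.2 kcal/mol. The saddle point in numbers: C6-C1 2.19 Å (bond order 0.56). The 210 steps of its class, computed alike, have a median of 45% for how far the breaking bond has come at the saddle point, and eight of ten lie between 41% and 49%; here it is 46%: this step lies inside that span. These steps split at their median reaction energy, -9.5 kcal/mol: the more downhill half has its saddle points at a median of 46%, the other half at 43%: 3 points apart, the more downhill half the further along, but step by step no tie bears it out (a correlation of +0.08 between reaction energy and progress): in this class the two halves do not part clearly; this step is of the less downhill half. Beside two other classes computed alike, from the most downhill on, each with its median reaction energy and the median of how far the bonds have come at its saddle points: 223 steps of the kind a 1,3-dipolar cycloaddition of a nitrone to an alkyne: -43.3 kcal/mol, 31%; 68 steps of the kind a [2+2] cycloaddition of two ketenes to a cyclobutane-1,3-dione: -27.8 kcal/mol, 39%; this step's own class, 210 steps: -9.5 kcal/mol, 45%. Eight of ten or more of the steps of this step's class keep within 4 points of its median; allow for as much on a next step of the class.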